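How high is the barrier of this step, given that one saddle point seems to carry several numbers?

Start with the drawing: `C/[N+:2]([O-:1])=[CH:9]/c1ccccc1Cl.c1coc([C:6]#[CH:7])c1>>C[N:2]1[O:1][C:6](c2ccco2)=[CH:7][C@H:9]1c1ccccc1Cl`. On one side, C9 bears a hydrogen and a benzene ring with a chlorine next to the point of attachment, and a double bond joins it to N2. N2 also carries a methyl group and O1. On the other side, C6 bears a furan ring, and C7 is the end of the triple bond and bears a hydrogen. As drawn, from left to right, this step is a 1,3-dipolar cycloaddition of a nitrone to an alkyne. The bonds C9-C7 and O1-C6 form, C9-N2 drops to a single bond, and C6-C7 drops to a double bond. The product holds a five-membered ring.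

What might one say from the structures alone? The forecaster expected the chlorophenyl group on C9 to raise the barrier a little. The forecaster reasoned that the furan ring should narrow the frontier orbital gap of the alkyne. The forecaster reasoned that two pi bonds would give way to two new sigma bonds, so a strongly exothermic step should result. It also expected the lost conjugation at C9 to count against that gain.

Now for the numbers, with one convention first: unless something else is named, an energy here is an electronic energy at ωB97M-V/def2-TZVP on geometries from B3LYP-D3(BJ)/def2-SVP in the gas phase and a barrier is counted from the separated molecules. On that footing the calculation gives a barrier of 14.1 kcal/mol above the separated molecules, in electronic energy at ωB97M-V/def2-TZVP//B3LYP-D3(BJ)/def2-SVP in the gas phase. The blind forecast of 18.0 kcal/mol for the barrier in electronic energy above the separated molecules at ωB97M-V/def2-TZVP//B3LYP-D3(BJ)/def2-SVP in the gas phase turned out 3.9 kcal/mol too high.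

Now go from one kind of energy to the next. First comes a barrier of 14.6 kcal/mol above the separated molecules, in electronic energy with zero-point energy at ωB97M-V/def2-TZVP//B3LYP-D3(BJ)/def2-SVP in the gas phase. The enthalpy of activation is the difference in enthalpy between the transition state and the starting molecules. For this step that quantity is a barrier of 14.3 kcal/mol above the separated molecules, in enthalpy at ωB97M-V/def2-TZVP//B3LYP-D3(BJ)/def2-SVP in the gas phase. Free energy then brings a barrier of 26.9 kcal/mol above the separated molecules, in free energy (harmonic, 1 atm) at ωB97M-V/def2-TZVP//B3LYP-D3(BJ)/def2-SVP in the gas phase. The Grimme treatment of low modes gives a barrier of 28.4 kcal/mol above the separated molecules, in free energy (low modes after Grimme, 1 atm) at ωB97M-V/def2-TZVP//B3LYP-D3(BJ)/def2-SVP in the gas phase. A change of standard state gives a barrier of 25.0 kcal/mol above the separated molecules, in free energy (harmonic, 1 M) at ωB97M-V/def2-TZVP//B3LYP-D3(BJ)/def2-SVP in the gas phase. Applied to the Grimme treatment, it gives a barrier of 26.5 kcal/mol above the separated molecules, in free energy (low modes after Grimme, 1 M) at ωB97M-V/def2-TZVP//B3LYP-D3(BJ)/def2-SVP in the gas phase.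

Now ask where the count starts. So far every barrier has started from the separated molecules. The other start is the complex of the two partners, the minimum at the reactant end of the path. From that minimum the step shows a barrier of 22.1 kcal/mol above the complex of the two partners, in electronic energy at ωB97M-V/def2-TZVP//B3LYP-D3(BJ)/def2-SVP in the gas phase. The matching free energy is a barrier of 22.8 kcal/mol above the complex of the two partners, in free energy (low modes after Grimme, 1 M) at ωB97M-V/def2-TZVP//B3LYP-D3(BJ)/def2-SVP in the gas phase.

Set the two zeros side by side. Counted from the complex of the two partners the barrier in electronic energy at B3LYP-D3(BJ)/def2-SVP in the gas phase is 10.5 kcal/mol higher than counted from the separated molecules. The depth of the complex is no sharp number here: in a double-zeta basis close partners borrow each other's basis functions, and that lowers both the complex and the transition state by a few kcal/mol against the separated molecules.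

Where does the step lead? The path has a -40.5 kcal/mol reaction energy between the minima at the two ends of the path, in electronic energy at ωB97M-V/def2-TZVP//B3LYP-D3(BJ)/def2-SVP in the gas phase. It also has a -34.0 kcal/mol reaction energy between the minima at the two ends of the path, in electronic energy at B3LYP-D3(BJ)/def2-SVP in the gas phase. The step shows a -50.4 kcal/mol reaction energy between the separate, relaxed molecules of the two sides, in electronic energy at ωB97M-V/def2-TZVP//B3LYP-D3(BJ)/def2-SVP in the gas phase. The blind forecast of -40.0 kcal/mol for the reaction energy in electronic energy between the separate, relaxed molecules of the two sides at ωB97M-V/def2-TZVP//B3LYP-D3(BJ)/def2-SVP in the gas phase turned out 10.4 kcal/mol too high.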